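`CC[C:7]1=[CH:8][CH:5]=[CH:2]C1.C[N:6]=[CH2:4]`

Student: How far does the barrier of this cycloaddition depend on the level at which it is evaluated?

Tutor: Begin with the bonds that have to be made. C2-C4 forms and C7-N6 forms, and these are the two new bonds between `CCC1=CC=CC1` and `C=NC`. Written with labels, the step is `CC[C:7]1=[CH:8][CH:5]=[CH:2]C1.C[N:6]=[CH2:4]>>CC[C@:7]12C[C@H:2]([CH:5]=[CH:8]1)[CH2:4][N:6]2C`. In the five-membered ring of the hydrocarbon, C7 carries the ethyl group and is double-bonded to C8, while C5 is double-bonded to C2. In the other molecule the methylene carbon C4 is double-bonded to N6, which carries a methyl group. Within the drawn structures, C2-C5 drops to a single bond, C8-C7 drops to a single bond and C4-N6 drops to a single bond, while C5-C8 rises to a double bond. The product `CC[C@]12C=C[C@H](CN1C)C2` is bicyclic. At the saddle point the reacting atoms form a ring of six atoms, and the approach is exo.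

Now to your question, which needs a convention for the energies. Here the level is B3LYP-D3(BJ)/def2-SVP in the gas phase and the energies are given in electronic energy, unless something else is named; a barrier is counted from the separated molecules. The saddle point and the minima on both sides were optimised there, and every other level is a single point on those geometries. How high is the barrier at each level?

Worked out for this step, on the geometries optimised at B3LYP-D3(BJ)/def2-SVP, the saddle point's and those of the minima on both sides, the barrier in electronic energy above the separated molecules in the gas phase comes to 20.3 kcal/mol at B3LYP-D3(BJ)/def2-SVP, 23.8 kcal/mol at M06-2X/6-311+G(d,p), 17.7 kcal/mol at PBE0-D3(BJ)/def2-SVP and 26.5 kcal/mol at ωB97X-D/def2-TZVP.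

What about the reaction energy? The geometry's own level yields a -19.4 kcal/mol reaction energy in electronic energy between the separate, relaxed molecules of the two sides at B3LYP-D3(BJ)/def2-SVP in the gas phase. For the next level the result is a -21.0 kcal/mol reaction energy in electronic energy between the separate, relaxed molecules of the two sides at M06-2X/6-311+G(d,p)//B3LYP-D3(BJ)/def2-SVP in the gas phase. The third level has a -29.0 kcal/mol reaction energy in electronic energy between the separate, relaxed molecules of the two sides at PBE0-D3(BJ)/def2-SVP//B3LYP-D3(BJ)/def2-SVP in the gas phase. With the fourth comes a -19.2 kcal/mol reaction energy in electronic energy between the separate, relaxed molecules of the two sides at ωB97X-D/def2-TZVP//B3LYP-D3(BJ)/def2-SVP in the gas phase.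

How does each barrier stand against that of the geometry's own level? Taking the levels in the same order, set against B3LYP-D3(BJ)/def2-SVP, M06-2X/6-311+G(d,p)//B3LYP-D3(BJ)/def2-SVP raises the barrier, counted from the separated molecules, by 3.5 kcal/mol, both in electronic energy in the gas phase. Next, set against B3LYP-D3(BJ)/def2-SVP, PBE0-D3(BJ)/def2-SVP//B3LYP-D3(BJ)/def2-SVP lowers the barrier, counted from the separated molecules, by 2.6 kcal/mol, both in electronic energy in the gas phase. Finally, set against B3LYP-D3(BJ)/def2-SVP, ωB97X-D/def2-TZVP//B3LYP-D3(BJ)/def2-SVP raises the barrier, counted from the separated molecules, by 6.2 kcal/mol, both in electronic energy in the gas phase.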